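Start with the groups around the reacting atoms. In `N#C[C:6]#[N+:8][O-:4]` the carbon C6 carries a cyano group and is tied to N8, which bears the formal positive charge; O4, at the far end, bears the negative one. In `CO[C:1]1=[CH:3]CCC1=O` the ring double bond C1-C3 has a methoxy group on C1, and C1 also sits next to the ring ketone. C3 carries only a hydrogen and leads on to a methylene group.

The product `CO[C@:1]12C(=O)CC[C@H:3]1[O:4][N:8]=[C:6]2C#N` tells which atoms meet. C6-C1 forms and O4-C3 forms, so a new ring is fused onto the cyclopentanone. C1-C3 drops to a single bond, and C6-N8 drops from a triple to a double bond. C1 ends up with four non-hydrogen neighbours: the methoxy oxygen, the ketone carbon, C3 and C6. At the saddle point the reacting atoms form a ring of five atoms: C1, C3, O4, N8 and C6.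

How high is the barrier for this step, how does the product stand against the starting pair, and how far does each number depend on the level chosen? A word on conventions comes before any energy: what follows is electronic energy at B3LYP-D3(BJ)/def2-SVP in the gas phase wherever nothing else is named, with each barrier counted from the separated molecules. The geometries were all optimised there, and for them the calculation finds a barrier of 11.5 kcal/mol in electronic energy above the separated molecules at B3LYP-D3(BJ)/def2-SVP in the gas phase. The balance of the step is a reaction energy in electronic energy between the separate, relaxed molecules of the two sides at B3LYP-D3(BJ)/def2-SVP in the gas phase that comes to -32.2 kcal/mol.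

The other levels are single points on those same structures. Next by name comes the level without the dispersion term, which has a barrier of 18.0 kcal/mol in electronic energy above the separated molecules at B3LYP/6-31G(d)//B3LYP-D3(BJ)/def2-SVP in the gas phase. In terms of the shift, going from B3LYP-D3(BJ)/def2-SVP to B3LYP/6-31G(d)//B3LYP-D3(BJ)/def2-SVP, in electronic energy in the gas phase, raises the barrier, counted from the separated molecules, by 6.5 kcal/mol. Its balance is a reaction energy in electronic energy between the separate, relaxed molecules of the two sides at B3LYP/6-31G(d)//B3LYP-D3(BJ)/def2-SVP in the gas phase that comes to -28.2 kcal/mol.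

Then a second hybrid, with a barrier of 15.1 kcal/mol in electronic energy above the separated molecules at PBE0-D3(BJ)/def2-TZVP//B3LYP-D3(BJ)/def2-SVP in the gas phase; here going from B3LYP-D3(BJ)/def2-SVP to PBE0-D3(BJ)/def2-TZVP//B3LYP-D3(BJ)/def2-SVP, in electronic energy in the gas phase, raises the barrier, counted from the separated molecules, by 3.6 kcal/mol. A range-separated level follows, with a barrier of 16.2 kcal/mol in electronic energy above the separated molecules at ωB97X-D/def2-SVP//B3LYP-D3(BJ)/def2-SVP in the gas phase, and going from B3LYP-D3(BJ)/def2-SVP to ωB97X-D/def2-SVP//B3LYP-D3(BJ)/def2-SVP, in electronic energy in the gas phase, raises the barrier, counted from the separated molecules, by 4.7 kcal/mol.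

What remains is one name with two basis sets. One of them returns a barrier of 17.4 kcal/mol in electronic energy above the separated molecules at M06-2X/6-311+G(d,p)//B3LYP-D3(BJ)/def2-SVP in the gas phase, and going from B3LYP-D3(BJ)/def2-SVP to M06-2X/6-311+G(d,p)//B3LYP-D3(BJ)/def2-SVP, in electronic energy in the gas phase, raises the barrier, counted from the separated molecules, by 5.9 kcal/mol. The second returns a barrier of 20.5 kcal/mol in electronic energy above the separated molecules at M06-2X/def2-TZVP//B3LYP-D3(BJ)/def2-SVP in the gas phase. For this pairing, going from B3LYP-D3(BJ)/def2-SVP to M06-2X/def2-TZVP//B3LYP-D3(BJ)/def2-SVP, in electronic energy in the gas phase, raises the barrier, counted from the separated molecules, by 8.9 kcal/mol. Outside that comparison, ωB97M-V/def2-TZVP, which benchmarks usually find more accurate, gives this step a barrier of 16.5 kcal/mol and a reaction energy of -42.0 kcal/mol on the same geometries.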